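`COC(=O)[CH2:1][C:2](C)(C)[N+:8](C)(C)[O-:4]`

C1 is a methylene carbon: it carries the ester group, the hydrogen H1 and one further hydrogen, and it is bonded to C2. C2 bears two methyl groups and the nitrogen N8. N8 holds two methyl groups of its own, carries a formal positive charge and is bonded to O4, which carries a formal negative charge. Counting from H1 along the chain, the atoms run H1, C1, C2, N8, O4, and the new bond H1-O4 joins the two ends of that chain. The reaction as drawn is `COC(=O)[CH2:1][C:2](C)(C)[N+:8](C)(C)[O-:4]>>COC(=O)[CH:1]=[C:2](C)C.C[N:8](C)[OH:4]`.

The step drawn here, read from left to right, is a Cope elimination.

Reading the two sides against each other, H1-C1 and C2-N8 break, H1-O4 forms and C1-C2 rises to a double bond. One molecule that leaves carries the ester group on the new double bond, `COC(=O)[CH:1]=[C:2](C)C`; the other holds N8, O4 and H1, `CN(C)O`. Three matters remain open: the place of the transition state, its height and the order of the bond changes.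

Throughout, unless something else is named, barriers are counted from the minimum at the reactant end of the path and given in electronic energy, in the gas phase, at B3LYP-D3(BJ)/def2-SVP. Bond orders are Wiberg bond orders in the IAO basis and charges are IAO charges.

The bonds to watch are H1-O4, H1-C1 and C2-N8: the point at 2% of the stretch of the path in which the bonds change has an electronic energy at B3LYP-D3(BJ)/def2-SVP in the gas phase of 2.3 kcal/mol above the minimum at the reactant end of the path, with 1.76 Å for H1-O4 (bond order 0.11), 1.13 Å for H1-C1 (0.79), 1.66 Å for C2-N8 (0.78).

Where on this stretch does the transition state lie? The transition state comes at 24% of the stretch of the path in which the bonds change. How high does it stand? The path has a barrier of 8.6 kcal/mol above the minimum at the reactant end of the path, in electronic energy at B3LYP-D3(BJ)/def2-SVP in the gas phase. Beside it stands a barrier of 13.0 kcal/mol above the minimum at the reactant end of the path, in electronic energy at ωB97M-V/def2-TZVP//B3LYP-D3(BJ)/def2-SVP in the gas phase. The transition state is s-cis: the oxygen of the non-reacting carbonyl group on C1 lies on the same side of its bond to C1 as the forming double bond C1-C2.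

How far have the bond changes come at that saddle point? Judged by how far the bond changes have come at the transition state, 42% on average (under 40% early, over 60% late), the transition state is central; the per cent of the stretch says where it lies on the way, which is another measure. How do the two bonds to H1 compare there? H1-C1 and H1-O4 are about equally far along at the transition state. And how does C2-N8 stand against H1-O4? At the transition state, H1-O4 is further along than C2-N8.

Do the bonds change together or one after the other? Along the path H1-C1 and H1-O4 change together, and along the path H1-C1 changes before C2-N8. Along the path the bonds change in one stage. Where on the stretch do the two breaking bonds reach their midpoints? H1-C1 is half changed at 24% of the stretch of the path in which the bonds change, and C2-N8 is half changed at 41% of that stretch.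

The three bonds H1-O4, H1-C1 and C2-N8 come up once again: the point at 96% of the stretch of the path in which the bonds change has an electronic energy at B3LYP-D3(BJ)/def2-SVP in the gas phase of 5.4 kcal/mol below the minimum at the reactant end of the path, with 0.98 Å for H1-O4 (bond order 0.81), 2.06 Å for H1-C1 (0.05), 2.55 Å for C2-N8 (0.08).

At 96% of that stretch the path is not yet at its end: the energy there lies 3.9 kcal/mol above the minimum at the product end of the path. For the whole step the calculation gives a -9.3 kcal/mol reaction energy between the minima at the two ends of the path, in electronic energy at B3LYP-D3(BJ)/def2-SVP in the gas phase.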